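`C[C:9]1=[C:7](c2cccc([N+](=O)[O-])c2)[CH2:4][C:5](=[O:2])[CH2:6]1`

The discussion can start from a single structure, the reactant end of the path. The reactant is a cyclic ketone with a five-membered ring. Its carbonyl carbon, C5, holds O2 and is flanked by the methylene carbons C4 and C6. The two remaining ring atoms, C7 and C9, share the ring's carbon-carbon double bond, and each carries one substituent: C7 a phenyl ring with a nitro group in the meta position, C9 a methyl group. The step as drawn is `C[C:9]1=[C:7](c2cccc([N+](=O)[O-])c2)[CH2:4][C:5](=[O:2])[CH2:6]1>>C[C:9]([C:7](c1cccc([N+](=O)[O-])c1)=[CH2:4])=[CH2:6].[C-:5]#[O+:2]`. The step drawn here, read from left to right, is a cheletropic loss of carbon monoxide from a cyclic ketone to a diene.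

Reading across the arrow, C4-C5 and C6-C5 are the two bonds that break, and C5 departs with O2 as carbon monoxide. The drawing marks no bond as forming. In the same step C4-C7 rises to a double bond, C9-C6 rises to a double bond and C5-O2 rises to a triple bond, while C7-C9 drops to a single bond. The former ring carbons C4 and C6 thereby become the methylene ends of the diene, and the aryl and methyl substituents stay on C7 and C9.

What remains open is the energy along the path and the geometry at its highest point. For the energies, barriers are counted from the minimum at the reactant end of the path; unless something else is named they are given in electronic energy, in the gas phase, at B3LYP-D3(BJ)/def2-SVP. For the bonds, charges are IAO charges and bond orders are Wiberg bond orders in the IAO basis. The path has a single stage.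

Where on that path does the transition state lie? The transition state comes at 52% of the stretch of the path in which the bonds change, and judged by how far the bond changes have come, the transition state is central. How high does the ketone have to climb to reach it? The climb comes out as a 56.0 kcal/mol barrier in electronic energy above the minimum at the reactant end of the path at B3LYP-D3(BJ)/def2-SVP in the gas phase. Beside it stands a 57.5 kcal/mol barrier in electronic energy above the minimum at the reactant end of the path at ωB97M-V/def2-TZVP//B3LYP-D3(BJ)/def2-SVP in the gas phase.

The atoms to look at next are C5 and its two ring neighbours, C4 and C6. How long are C4-C5 and C6-C5 close to the saddle point, and what bond order remains in each? 51% into the stretch of the path in which the bonds change, the electronic energy at B3LYP-D3(BJ)/def2-SVP in the gas phase stands at 55.9 kcal/mol above the minimum at the reactant end of the path; C4-C5 is 2.06 Å long (bond order 0.45), C6-C5 is 2.15 Å long (0.40).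

The view then stays on C5, which holds O2. How far apart do C5 and its former neighbours stand at the close of the stretch in which the bonds change? 100% into that stretch the energy stands at 39.5 kcal/mol; C4-C5 is 2.66 Å long (bond order 0.06), C6-C5 is 2.70 Å long (0.05).

The point at 100% of that stretch is not the path's end: its energy stands 8.9 kcal/mol above the minimum at the product end of the path. The calculation finds a reaction energy in electronic energy between the minima at the two ends of the path at B3LYP-D3(BJ)/def2-SVP in the gas phase that comes to 30.6 kcal/mol. B3LYP-D3(BJ)/def2-SVP puts this step's reaction energy too high: on the same geometries ωB97M-V/def2-TZVP gives +25.4 kcal/mol.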